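The question is which atoms and bonds take part in the step drawn here, and what margin a further reaction of its class needs on its barrier. The groups on and beside the reacting atoms can be read off the drawn reaction: `FC(F)c1cccc[c:9]1[N+:8]#[C-:5]>>FC(F)c1cccc[c:9]1[C:5]#[N:8]`. As drawn, from left to right, this step is a rearrangement of an isocyanide to a nitrile.

The reactant is a benzene ring with two neighbouring substituents. C9 is a ring carbon, and it bears N8, the nitrogen of the isocyano group. The ring carbon bonded to C9 on one side bears the difluoromethyl group, whose carbon carries two fluorine atoms and one hydrogen. The ring carbon on the other side of C9 bears one hydrogen, as do the three ring carbons beyond it. The benzene ring thus has six carbons, two of them substituted.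

N8 is bonded to two atoms: to C9 by a single bond and to C5 by a triple bond. N8 carries a formal positive charge and C5 a formal negative charge. C5 is the terminal atom of the group, and N8 is its only bonded partner. C9, N8 and C5 are the three reacting atoms.

Reactant and product hold the same atoms, so the step changes only how they are connected. Two bonds change: C9-N8 breaks and C9-C5 forms. The difluoromethyl group and the bonds of the benzene ring appear unchanged on both sides of the drawn reaction, and the triple bond between the two atoms of the group stands on both sides too.

In the product, C9 bears a cyano group through C5, N8 is now the terminal atom, and neither atom carries a formal charge.

In this class one molecule passes through the saddle point; level, geometries and harmonic frequencies: B3LYP-D3(BJ)/def2-SVP; an ideal gas, 298.15 K, 1 atm; barriers count from the reactant at its lowest located minimum. The Gibbs free energy of activation is the electronic barrier plus the changes in zero-point energy and thermal enthalpy, plus the entropy term, which is minus the temperature times the change in entropy. The barrier goes from 41.8 kcal/mol in electronic energy to 40.6 kcal/mol in free energy: by -1.2 kcal/mol. In the 192 reactions counted for this class the median correction is -1.5 kcal/mol, four in five from -1.9 kcal/mol to -1.3 kcal/mol; here it lies over that range. For a further reaction of the class: its electronic barrier less 1.5 kcal/mol, margin 0.4 kcal/mol: enough in at least four of five counted reactions. What the median correction gives here, 40.3 kcal/mol, misses the computed 40.6 kcal/mol by 0.3 kcal/mol: inside the margin; the margin is the longer of that range's two sides from the median, so a reaction beyond the end nearer the median can still lie inside it.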